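`C/[C:4](N)=[C:8](/O)[CH:7]=[O:2]`

Four atoms make up the ring in which the bonds change at the saddle point: C4, C8, C7 and O2. In the open-chain reactant `C/[C:4](N)=[C:8](/O)[CH:7]=[O:2]` they stand in a row. C4 bears a methyl group and an amino group and is drawn with a double bond to C8. C8 carries a hydroxyl group and is joined to the aldehyde carbon C7, whose double bond goes to O2.

What has to happen for the chain to close? The product `C[C@@:4]1(N)[O:2][CH:7]=[C:8]1O` gives the answer as drawn. C4-O2 forms, and with it the carbonyl oxygen becomes a ring oxygen. C8-C4 drops to a single bond. C8-C7 rises to a double bond. C7-O2 drops to a single bond. The methyl and amino groups stay on C4, which now has four single bonds, and the hydroxyl group stays on C8.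

On what footing do the energies of this closure stand? For all that comes next, the level is B3LYP-D3(BJ)/def2-SVP in the gas phase and the energies are given in electronic energy, unless something else is named; a barrier is counted from the minimum at the reactant end of the path. The saddle point and the minima on both sides of it were optimised at this level, and each of the other levels is a single point on those structures.

How high is the barrier, and how does it differ between these levels? The shifts come before the barriers themselves.

What does it do to the barrier to leave out the dispersion correction while keeping the same basis set? In the calculation, going from B3LYP-D3(BJ)/def2-SVP to B3LYP/def2-SVP//B3LYP-D3(BJ)/def2-SVP, in electronic energy in the gas phase, moves the barrier, counted from the minimum at the reactant end of the path, by 0.2 kcal/mol, which counts as about the same.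

And what does a different level with a different basis set do? Here going from B3LYP-D3(BJ)/def2-SVP to M06-2X/def2-TZVP//B3LYP-D3(BJ)/def2-SVP, in electronic energy in the gas phase, moves the barrier, counted from the minimum at the reactant end of the path, by 0.7 kcal/mol, which counts as about the same.

Where, then, do the barriers themselves stand? For this ring closure, the barrier in electronic energy above the minimum at the reactant end of the path in the gas phase, always with the saddle point and the minima on both sides as optimised at B3LYP-D3(BJ)/def2-SVP, comes to 43.3 kcal/mol at B3LYP-D3(BJ)/def2-SVP, 43.5 kcal/mol at B3LYP/def2-SVP and 42.7 kcal/mol at M06-2X/def2-TZVP.

What remains is the energy of the closed product against the open chain. At the geometry's own level the computed result is a 34.7 kcal/mol reaction energy in electronic energy between the minima at the two ends of the path at B3LYP-D3(BJ)/def2-SVP in the gas phase. With the dispersion correction left out, the single points yield a 34.6 kcal/mol reaction energy in electronic energy between the minima at the two ends of the path at B3LYP/def2-SVP//B3LYP-D3(BJ)/def2-SVP in the gas phase. For the third level the same structures give a 28.7 kcal/mol reaction energy in electronic energy between the minima at the two ends of the path at M06-2X/def2-TZVP//B3LYP-D3(BJ)/def2-SVP in the gas phase.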